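`C[C:1]1=[C:9](c2ccncc2)[N:6](C)[C:3](=[O:4])[C:7]1=O`

Three substituents stand on the reacting atoms of this case: a methyl group on C1, a pyridine ring on C9, joined through the carbon opposite its nitrogen, and a methyl group on N6. Two carbonyl carbons sit side by side in the same ring, C3 bearing O4 and C7 bearing an unlabelled oxygen. The reaction as drawn is `C[C:1]1=[C:9](c2ccncc2)[N:6](C)[C:3](=[O:4])[C:7]1=O>>C[C:1](/[C:9](c1ccncc1)=[N:6]/C)=[C:7]=O.[C-:3]#[O+:4]`. As drawn, from left to right, this step is a loss of carbon monoxide from a pyrrole-2,3-dione to an imidoylketene.

The reactant, `C[C:1]1=[C:9](c2ccncc2)[N:6](C)[C:3](=[O:4])[C:7]1=O`, is a five-membered ring of C1, C9, N6, C3 and C7, and none of these ring atoms bears a hydrogen. The ring double bond joins C1 and C9, which places C9 between that double bond, the pyridine ring and N6. N6 is bonded to C9, C3 and its methyl group, and C3 is flanked by N6 and C7.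

Two ring bonds break, N6-C3 and C3-C7, and both belong to C3. That carbon departs with O4 as `[C-:3]#[O+:4]`, in which the C3-O4 bond, drawn double in the reactant, is drawn triple, with a formal negative charge on C3 and a formal positive charge on O4. N6-C9 rises to a double bond, C7-C1 rises to a double bond, and C1-C9 drops to a single bond. New in the open-chain product `C/[N:6]=[C:9](/[C:1](C)=[C:7]=O)c1ccncc1` are a ketene end, with C7 doubly bonded to both C1 and its oxygen, and an imine, with N6 doubly bonded to C9 and still bearing its methyl group. Every change beyond the two breaking bonds is a change of order among bonds already present in the reactant.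

Geometries from B3LYP-D3(BJ)/def2-SVP; on them electronic energies in the gas phase, barriers from the reactant at its lowest located minimum. 47.5 kcal/mol at M06-2X/def2-TZVP, 47.3 kcal/mol at ωB97M-V/def2-TZVP: this step's barrier moves by -0.2 kcal/mol between the two. Its class, 84 steps computed alike, has a median of +0.1 kcal/mol for that change, with eight of ten from -0.3 kcal/mol to +0.5 kcal/mol: this step lies inside that span. The class's median move, +0.1 kcal/mol, is small: what counts on a next step of this class computed alike is the allowance: the barrier at M06-2X/def2-TZVP with the median added came within 0.4 kcal/mol of the barrier at ωB97M-V/def2-TZVP in eight of ten or more of these steps. Held against this step: the sum, 47.6 kcal/mol, lies 0.3 kcal/mol from the barrier at ωB97M-V/def2-TZVP, 47.3 kcal/mol: inside the allowance.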